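Follow the step `CCC/[C:8](C)=[S+:3]/[O-:6].FC[C:5]#[CH:4]>>CCC[C@@:8]1(C)[S:3][O:6][CH:4]=[C:5]1CF` along its path from the reactant end to the product end, and state how high its barrier is and where its transition state lies.

The answer opens at the reactant end, with the two partners as drawn. In `CCC/[C:8](C)=[S+:3]/[O-:6]`, C8 carries a propyl group and a methyl group and is double-bonded to S3. S3 holds a formal positive charge and is singly bonded to O6, which holds a formal negative charge. In `FC[C:5]#[CH:4]`, C5 and C4 are joined by a triple bond; C4 carries one hydrogen, and C5 bears the fluoromethyl group.

The step drawn here, read from left to right, is a 1,3-dipolar cycloaddition of a sulfine (a thiocarbonyl oxide) to an alkyne. This sulfine has two forms, and this step starts from the one with the larger group on carbon across from the oxygen; its barrier and reaction energy count from that form alone.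

Reading the product `CCC[C@@:8]1(C)[S:3][O:6][CH:4]=[C:5]1CF` against these partners gives the bond changes. Two new bonds are needed: C8-C5 forms at one end of the alkyne and O6-C4 forms at the other. C8-S3 drops to a single bond. C5-C4, triple in the partner, stands as a double bond in the product. S3 stays bonded to both C8 and O6, and in the product S3 and O6 carry no formal charge. The drawn product holds a five-membered ring of one sulfur, one oxygen and three carbons.

Here the level is B3LYP-D3(BJ)/def2-SVP in the gas phase, energies are told in electronic energy and a barrier is measured from the complex of the two partners, save where something else is named. By bond order is meant the Wiberg bond order in the IAO basis, by charge the IAO charge.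

What separates C8 from C5, and O6 from C4, near the start of the stretch in which the bonds change? The point at 4% of the stretch of the path in which the bonds change has an electronic energy at B3LYP-D3(BJ)/def2-SVP in the gas phase of 10.5 kcal/mol above the complex of the two partners, with 2.71 Å for C8-C5 (bond order 0.05), 2.42 Å for O6-C4 (0.08).

How high is the barrier? The calculation gives a 19.7 kcal/mol barrier at B3LYP-D3(BJ)/def2-SVP in the gas phase, in electronic energy, above the complex of the two partners. Beside it stands a 27.3 kcal/mol barrier at ωB97M-V/def2-TZVP//B3LYP-D3(BJ)/def2-SVP in the gas phase, in electronic energy, above the complex of the two partners.

Where on the path does the transition state lie? The transition state is reached at 38% of the stretch of the path in which the bonds change.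

Is that transition state early or late? Early or late is judged here by the bond orders: on average the two forming bonds have come 31% of their way at the transition state (early under 40%, late over 60%), which makes it early; the place on the way, in per cent of the stretch, is a second measure. The path runs in one stage.

Beyond the transition state, C8-C5 and O6-C4 are the bonds to watch. The point at 74% of the stretch of the path in which the bonds change has an electronic energy at B3LYP-D3(BJ)/def2-SVP in the gas phase of 7.3 kcal/mol below the complex of the two partners, with 1.98 Å for C8-C5 (bond order 0.76), 1.57 Å for O6-C4 (0.89).

Even so, at 74% of that stretch the path is not yet at its end: the energy there lies 46.9 kcal/mol above the minimum at the product end of the path. The step as a whole has a -54.2 kcal/mol reaction energy at B3LYP-D3(BJ)/def2-SVP in the gas phase, in electronic energy, between the minima at the two ends of the path. A basis as small as def2-SVP describes oxidised sulfur poorly. On the same geometries the more reliable ωB97M-V/def2-TZVP gives this step a reaction energy of -44.6 kcal/mol.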